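`[CH:7]#[N+:4][NH-:3].CC(C)[C:1](C)=[CH2:8]`

Let us begin with the ring, the closed circuit of five reacting atoms: N3, N4 and C7 from one molecule, C8 and C1 from the other. You find the three-atom chain in `[CH:7]#[N+:4][NH-:3]`, where N3 carries the negative formal charge and a hydrogen, N4 carries the positive formal charge, and C7 is a terminal carbon with one hydrogen. The two-atom unit comes from `CC(C)[C:1](C)=[CH2:8]`. There C8 is the methylene end of the double bond, while C1 bears a methyl group and an isopropyl group.

What has to happen for the circuit to close? Read it off the product, `CC(C)[C@:1]1(C)[NH:3][N:4]=[CH:7][CH2:8]1`. Two bonds form: C7-C8 is a new bond between the two carbon ends, and N3-C1 is a new bond from nitrogen to the substituted carbon. Inside the fragments, C7-N4 is drawn triple in the reactant and double in the product. C8-C1 drops to a single bond. The result is a ring of five members in which C1 has become a stereocentre with four different neighbours.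

That leaves you with questions the drawing cannot settle. How high is the barrier? Where on the path does the transition state lie? In how many stages do the bonds change? And where does each of the two new bonds reach its midpoint?

Two conventions are needed, and I say them only once. For all the energies, energies are given in electronic energy at B3LYP-D3(BJ)/def2-SVP in the gas phase, unless something else is named, and a barrier is counted from the complex of the two partners. For the electronic bookkeeping, the bond orders are of Wiberg's kind, in the IAO basis and the charges are IAO charges.

Now walk along the path with me, from the reactant end. Keep your eye on the two gaps, from C7 to C8 and from N3 to C1. In the calculation, 2% into the stretch of the path in which the bonds change, the electronic energy at B3LYP-D3(BJ)/def2-SVP in the gas phase stands at 5.8 kcal/mol above the complex of the two partners; C7-C8 is 2.64 Å long (bond order 0.06), N3-C1 is 2.77 Å long (0.05).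

How high is the top? For the summit of this path the computed result is a barrier in electronic energy above the complex of the two partners at B3LYP-D3(BJ)/def2-SVP in the gas phase that comes to 9.8 kcal/mol. On the same geometries, a second treatment of the energy yields a barrier in electronic energy above the complex of the two partners at ωB97M-V/def2-TZVP//B3LYP-D3(BJ)/def2-SVP in the gas phase that comes to 12.3 kcal/mol.

And where does that summit stand? According to the path, the transition state lies at 28% of the stretch of the path in which the bonds change. The position can also be read from the bonds themselves: judged by how far the bond changes have come, the transition state is early.

Next, the number of stages. Here along the path the bonds change in one stage.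

What of the midpoints of the two new bonds? For the carbon-carbon bond, C7-C8 is half changed at 42% of the stretch of the path in which the bonds change. For the nitrogen-carbon bond, N3-C1 is half changed at 56% of that stretch.

Finally go to the product end and look once again at the same two distances, and at the energy that goes with them. There, 98% into the stretch of the path in which the bonds change, the electronic energy at B3LYP-D3(BJ)/def2-SVP in the gas phase stands at 45.1 kcal/mol below the complex of the two partners; C7-C8 is 1.52 Å long (bond order 1.00), N3-C1 is 1.72 Å long (0.86).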